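`[Au+:5]<-1(<-[C:1](#[C:2]1C)c1cccc(CC(N2CCOCC2)=S)c1[NH2:4])<-[C:3]1N(c2c(C)cccc2C)C=CN1c1c(C)cccc1C`

My organic partner is an aniline whose propynyl group sits on Au5, side-on through C1 and C2. I see N4 on the ring carbon beside the alkyne, and a morpholine thioamide on a methylene at the other neighbouring carbon. Here is my step: `[Au+:5]<-1(<-[C:1](#[C:2]1C)c1cccc(CC(N2CCOCC2)=S)c1[NH2:4])<-[C:3]1N(c2c(C)cccc2C)C=CN1c1c(C)cccc1C>>[Au:5](<-[C:3]1N(C=CN1c1c(cccc1C)C)c1c(C)cccc1C)[C:1]1c2c([NH2+:4][C:2]=1C)c(CC(N1CCOCC1)=S)ccc2`

The step is the attack of an ortho heteroatom on an aryl alkyne bound to gold. The ligands of Au5 at the start include a dixylyl imidazolylidene carbene. In the drawing C2-N4 forms while Au5-C2 breaks. The new ring holds N4, C2, C1 and two arene carbons. Au5 stays on C1 and C3 at the finish. Both energies and geometries were obtained with a neural network potential named OrbMol v2. I also keep the charge in mind. The whole holds one positive charge in all, and no counterion was included.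

The forecaster had the drawing, the kind of step, the method and a note on the starting form, but no number. The forecaster read Au5 as a soft, moderately electrophilic cationic centre, tempered by the strongly donating carbene opposite the alkyne. It judged that the xylyl rings shielded gold but sat far from the forming bond, and set them aside. It reasoned that gold had to slip toward C1, leaving C2 as the electrophilic end, where the methyl group eased positive charge at the price of slight hindrance. N4 seemed a weak nucleophile, its electrons partly shared with the ring, and the closure demanded a bent alkyne and a poor approach angle. With no base at hand, it expected the nitrogen to keep both hydrogens and become a charged ammonium centre, which cost energy and pointed to a moderate barrier. It judged that the new bonds from carbon to gold and to nitrogen promised a gain, but that the protonated, non-aromatic ring and the lost spread of charge kept the downhill drive modest. The forecaster placed the saddle point early to central, with C2-N4 still well short of formed and Au5-C2 stretched by slippage.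

Now I turn to the calculation and take the geometry. At the top C2-N4 is 2.33 Å, at the finish 1.50 Å. Au5-C2 stands at 2.63 Å at the top, against 2.23 Å at the outset and 3.06 Å at the finish. Au5-C1 is 2.28 Å at the outset, 2.08 Å at the top and 2.04 Å at the finish. C1-C2 passes from 1.23 Å through 1.26 Å at the top to 1.34 Å. At the top the angle Au5-C1-C2 comes to 101°; it is 72° at the outset and 129° at the finish. The angle C3-Au5-C1 runs from 178° at the top to 176° at the finish.

Next I want the energies. OrbMol v2 aims to copy ωB97M-V/def2-TZVPD, and a small network taught at that level on similar steps corrected the electronic energies. The electronic energies hold no zero-point energy. The measure is gas-phase electronic energy, from the starting minimum. I find a 16.3 kcal/mol barrier. One starting conformer stands behind the barrier. The step ends 10.0 kcal/mol below its start, which leaves a barrier of 26.3 kcal/mol for the way back.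

I now hold the forecast against all this. The guess for the barrier, 15.0 kcal/mol, turned out 1.3 kcal/mol too low. For the end minus the start the forecast stood at -7.0 kcal/mol, 3.0 kcal/mol too high. On C2-N4 at the transition state the forecaster said 1.95 Å, which is 0.38 Å too short. For Au5-C2 at the saddle point the guess stood at 2.70 Å, 0.07 Å too long.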